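The forecaster could see the drawn structures, the bonds that change, the level and the medium. Every computed number lay out of its sight. The reactant is `C=[C:5]([OH:6])[O:2][CH:4]=O`, and the products are `C=[C:5]=[O:2]` and `O=[CH:4][OH:6]`. In the reactant, C5 is double-bonded to a methylene end and carries two oxygens: the hydroxyl oxygen O6 and the bridging oxygen O2. O2 is also joined to C4, the carbon of a formyl group. The drawing requires that C4-O6 forms, that C4-O2 and C5-O6 break, and that C5-O2 rises to a double bond. Two bonds thus break and one forms, and the reacting atoms C5, O6, C4 and O2 make a ring of four atoms at the transition state.

The forecaster reasoned that the formyl group would migrate from O2 to O6 as O6 swung toward C4. It reasoned that such a four-membered cyclic transition state should suffer from poor orbital overlap. It expected help from the reactant, and it judged this reactant a rather high-energy tautomer. The forecaster thought that C5 would be ready to become the central carbon of the product once O6 departed, and that C4 would be electrophilic enough to accept O6 while O2 left. The forecaster concluded that the barrier would be set by a balance between the cost of the four-center shift and these aids. The forecaster expected a fairly synchronous transition state. C4-O6 should be partly developed, and C5-O6 should be stretched from a normal single bond yet still unsevered. With both bonds partly developed, the transition state should lie in the middle of the path.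

Energies are the next question. Throughout, the level is M06-2X/def2-TZVP//B3LYP-D3(BJ)/def2-SVP in the gas phase and the energies are given in electronic energy, unless something else is named; a barrier is counted from the minimum at the reactant end of the path. The computed profile has a 52.3 kcal/mol barrier in electronic energy above the minimum at the reactant end of the path at M06-2X/def2-TZVP//B3LYP-D3(BJ)/def2-SVP in the gas phase. The blind forecast of 37.0 kcal/mol for the barrier in electronic energy above the minimum at the reactant end of the path at M06-2X/def2-TZVP//B3LYP-D3(BJ)/def2-SVP in the gas phase came out 15.3 kcal/mol too low. For the overall step, the calculation gives a reaction energy of 2.9 kcal/mol in electronic energy between the minima at the two ends of the path at M06-2X/def2-TZVP//B3LYP-D3(BJ)/def2-SVP in the gas phase.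

Now the geometry of the ring. For the bond between C5 and the hydroxyl oxygen, the optimised structures have C5-O6 at 1.33 Å at the reactant end of the path and C5-O6 at 1.59 Å at the transition state. The forecast of 1.80 Å for C5-O6 came out 0.21 Å too long. The new bond between the formyl carbon and O6 appears with C4-O6 at 1.33 Å at the product end of the path and C4-O6 at 1.63 Å at the transition state. The forecast of 1.85 Å for C4-O6 came out 0.22 Å too long. The bond between the formyl carbon and O2 stands at C4-O2 at 1.33 Å at the reactant end of the path and C4-O2 at 1.95 Å at the transition state.

How far has each bond come? As the measure, the charges are IAO charges and the bond orders are of Wiberg's kind, in the IAO basis, at B3LYP-D3(BJ)/def2-SVP. The saddle point carries C4-O6 with a bond order of 0.60 at the transition state, C4-O2 with a bond order of 0.29 and C5-O6 with a bond order of 0.65. The remaining ring bond has C5-O2 with a bond order of 1.41. On the bridging oxygen the calculation has -0.30 e on O2 at the reactant end of the path and -0.47 e on O2 at the transition state. The hydroxyl oxygen has -0.47 e on O6 at the reactant end of the path and -0.39 e on O6 at the transition state. In the computed path, along the path the bonds change in one stage, with a synchronicity of 0.84 at the transition state. C4-O6 has made 52% of its change in bond order at the transition state; C4-O2 has made 74% of its change in bond order; C5-O6 has made 43% of its change in bond order. On average the three forming and breaking bonds stand at 56% of their change in bond order. The blind forecast that the transition state would be central holds: the transition state is central.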